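`Cl[C:1]#[N+:3][N-:6]c1ccccc1.C[C:2]#[CH:9]>>C[c:2]1[n:6](-c2ccccc2)[n:3][c:1](Cl)[cH:9]1`

`Cl[C:1]#[N+:3][N-:6]c1ccccc1.OC[C:2]#[CH:9]>>OC[c:2]1[n:6](-c2ccccc2)[n:3][c:1](Cl)[cH:9]1`

The pair shown is made of two reactions of a single class: each time, from left to right as drawn, a 1,3-dipolar cycloaddition of a nitrile imine to an alkyne.

The methyl member carries a methyl group on C2, and the hydroxymethyl member carries a hydroxymethyl group at that position; nothing else in the drawings differs. On the left-hand side of each reaction stand two separate molecules: the nitrile imine, with chlorine on C1, a triple bond C1-N3, a positive formal charge on N3, and a negative formal charge and a phenyl group on N6; and the alkyne, with its triple bond C9-C2 and a hydrogen on the terminal atom C9. On the right-hand side stands one molecule, built on a five-membered ring of C1, N3, N6, C2 and C9. C1-C9 and N6-C2 are new bonds. The triple bonds are gone: C1-N3 and C9-C2 are ring bonds here, and no formal charge remains on N3 or N6. No bond between labelled atoms breaks. The changed group is attached directly to C2, an atom whose bonds change: on the left-hand side an alkyne carbon, on the right-hand side the ring carbon that holds the new bond to N6. In the hydroxymethyl member the oxygen is bonded to the group's carbon, not to C2.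

Either member's reaction energy is a difference between the separate, relaxed molecules of the two sides: right-hand side less left-hand side; the structures of reactants and products were optimised once, at B3LYP-D3(BJ)/def2-SVP, and both levels use them; reaction energies are ranked with their signs, the more negative being the lower, and not ranked at 1.0 kcal/mol or less apart; only the level changes; the reaction energies stay electronic and in the gas phase. The methyl member's reaction energy at B3LYP/def2-SVP amounts to -104.2 kcal/mol, the hydroxymethyl member's to -108.5 kcal/mol: a difference of 4.3 kcal/mol, and the hydroxymethyl member lies lower. For the reaction energy at B3LYP-D3(BJ)/def2-SVP the calculation returns -111.4 kcal/mol for the methyl member and -116.3 kcal/mol for the hydroxymethyl member: a difference of 4.9 kcal/mol, and the hydroxymethyl member lies lower. Subtracting the methyl member's reaction energy from the hydroxymethyl member's gives the energy of a formal exchange: the hydroxymethyl member's reaction forwards, the methyl member's backwards. As the level changes, the methyl member's reaction energy shifts by -7.2 kcal/mol, the hydroxymethyl member's by -7.8 kcal/mol; that takes the difference from -4.3 kcal/mol to -4.9 kcal/mol: a change of 0.6 kcal/mol. For this class the count runs over 190 pairs, which draw on 199 reactions: the median sizes are 7.4 kcal/mol for the shift of a reaction energy and 0.5 kcal/mol for the change of a difference; in eight pairs out of ten the change stays at 1.1 kcal/mol or less; ranking is possible at B3LYP/def2-SVP for 147 pairs: at B3LYP-D3(BJ)/def2-SVP the ranking comes out the same in 132, opposite in none, too close to call in 15; the pairs counted for the class include this pair. If a further pair from the class is to be judged, carry the difference at B3LYP/def2-SVP over unchanged; eight times out of ten the difference at B3LYP-D3(BJ)/def2-SVP lies within 1.1 kcal/mol of that; of the 147 ranked pairs the ranking survives in 132; a difference changes by 0.5 kcal/mol in the median, a reaction energy on its own shifts by 7.4 kcal/mol: at least twice as much; whether either level is right in itself, these counts do not say. For this pair the rule is off by 0.6 kcal/mol, a miss within the 1.1 kcal/mol that covers eight pairs in ten; the hydroxymethyl member stays the lower member, at B3LYP/def2-SVP and at B3LYP-D3(BJ)/def2-SVP.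

How often such an estimate holds was counted on some computed cases of the class; for further cases it may hold less often.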